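What happens, bond by bond, in `COc1cc[n:4]cc1.N#C[CH2:5][Br:7]>>COc1cc[n+:4]([CH2:5]C#N)cc1.[Br-:7]`, and where along the way does the transition state lie?

Let us begin with what the drawing itself tells us. On the left, N4 is a ring nitrogen, and a methoxy group stands on the ring carbon straight across from it. In the partner, C5 is a methylene carbon bonded to the carbon of a cyano group and to Br7. The drawing asks for two changes: the N4-C5 bond forms and the C5-Br7 bond breaks. On the right, N4 bears a positive formal charge, C5 is bonded to N4, and Br7 stands alone as an anion. As drawn, from left to right, this step is a Menshutkin-type alkylation of an azine at nitrogen by an alkyl halide.

Before any number, consider what one would expect from these structures alone. The forecaster reasoned that the methoxy group would raise the nucleophilicity of N4. It expected the cyano group to help the substitution at C5, and it judged bromide a good leaving group. The forecaster concluded that these features should make the step easier than an ordinary alkylation of such a nitrogen by a simple alkyl bromide, and that the barrier should be lower on that account. The forecaster assumed that forming and breaking would be tightly coupled, with the two bonds changing together. It reasoned that neutral partners giving charged products should release energy, and that this would place the transition state early. The forecaster pictured one smooth stage through a single transition state, with no hidden intermediate along the path.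

Now to the calculation, and to the path from the reactant end toward the product end. The level is B3LYP-D3(BJ)/ma-def2-SVP (with p functions on hydrogen) in a conductor-like polarizable continuum model of acetonitrile and the energies are given in electronic energy, unless something else is named; a barrier is counted from the complex of the two partners; the geometries were optimised in that medium too. The bond orders are of Wiberg's kind, in the IAO basis.

Keep your eye on N4-C5 and C5-Br7 throughout. The calculation finds that at 3% of the stretch of the path in which the bonds change the electronic energy at B3LYP-D3(BJ)/ma-def2-SVP (with p functions on hydrogen) in a conductor-like polarizable continuum model of acetonitrile is 4.3 kcal/mol above the complex of the two partners, with N4-C5 at 2.53 Å (bond order 0.05), C5-Br7 at 2.03 Å (0.89).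

Where does the transition state lie? The transition state lies at 44% of the stretch of the path in which the bonds change. The blind forecast that the transition state would be early holds: judged by how far the bond changes have come, the transition state is early.

How high is it? One computed answer is a 19.1 kcal/mol barrier in electronic energy above the complex of the two partners at ωB97M-V/def2-TZVP//B3LYP-D3(BJ)/ma-def2-SVP (with p functions on hydrogen) in a conductor-like polarizable continuum model of acetonitrile. A second is a 12.2 kcal/mol barrier in electronic energy above the complex of the two partners at B3LYP-D3(BJ)/ma-def2-SVP (with p functions on hydrogen) in a conductor-like polarizable continuum model of acetonitrile. The blind forecast of 15.0 kcal/mol for the barrier in electronic energy above the complex of the two partners at B3LYP-D3(BJ)/ma-def2-SVP (with p functions on hydrogen) in a conductor-like polarizable continuum model of acetonitrile was 2.8 kcal/mol too high.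

What of the sequence of the two bonds? The blind forecast that the two bonds would change together along the path has the numbers leaning against it: the bond orders put the breaking of C5-Br7 ahead of the forming of N4-C5, though not by enough on every measure for a firm call.

And the shape of the whole path? The forecast that the path would run in one stage holds: along the path the bonds change in one stage.

Back on the path, look again at the same two bonds, N4-C5 and C5-Br7. Then at 77% of the stretch of the path in which the bonds change the electronic energy at B3LYP-D3(BJ)/ma-def2-SVP (with p functions on hydrogen) in a conductor-like polarizable continuum model of acetonitrile is 1.0 kcal/mol above the complex of the two partners, with N4-C5 at 1.81 Å (bond order 0.70), C5-Br7 at 2.71 Å (0.15). At 77% of that stretch the path is not yet at its end: the energy there lies 25.3 kcal/mol above the minimum at the product end of the path. The calculation gives a reaction energy of -24.3 kcal/mol in electronic energy between the minima at the two ends of the path at B3LYP-D3(BJ)/ma-def2-SVP (with p functions on hydrogen) in a conductor-like polarizable continuum model of acetonitrile.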